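The step as drawn is `C/[C:5](=[CH:7]/[CH-:1][N+:6](C1CC1)=[CH2:2])[CH3:8]>>C[C:5](/[CH:7]=[CH:1]\[N:6](C1CC1)[CH3:2])=[CH2:8]`. On the left, N6 holds the positive charge and carries a cyclopropyl group and the methylene carbon C2. Next to it stands C1, which holds the negative charge and is joined to C7. C7 is double-bonded to C5, and C5 carries two methyl groups, one of them C8, the carbon that bears H8.

Which bonds have to change? H8-C8 breaks and H8-C2 forms. In the drawing, C8-C5 rises to a double bond, C5-C7 drops to a single bond, C7-C1 rises to a double bond and N6-C2 drops to a single bond. The step drawn here, read from left to right, is a [1,6] shift of hydrogen from a methyl group, cis to the dipole on the far carbon of the vinyl group, to the methylene end of a vinyl azomethine ylide, giving an N-methyl-1-aminodiene.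

How high is the barrier to this transfer, and how much does its number differ from level to level? The saddle point and the minima on both sides were optimised at B3LYP-D3(BJ)/def2-SVP, and every other level here is a single point on those structures. Throughout, the level is B3LYP-D3(BJ)/def2-SVP in the gas phase, the energies are given in electronic energy and a barrier is counted from the reactant at its lowest located minimum, unless something else is named. The optimisation itself yields a 5.0 kcal/mol barrier in electronic energy above the reactant at its lowest located minimum at B3LYP-D3(BJ)/def2-SVP in the gas phase. For the whole step, the calculation has a reaction energy of -21.8 kcal/mol in electronic energy between the reactant and the product, each at its lowest located minimum at B3LYP-D3(BJ)/def2-SVP in the gas phase.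

What part does the dispersion term play in that barrier? At B3LYP-D3(BJ)/def2-SVP, in electronic energy, the D3(BJ) dispersion term lowers the barrier, counted from the reactant at its lowest located minimum, by 1.7 kcal/mol. With the term left out, the calculation on those geometries comes to a 6.7 kcal/mol barrier in electronic energy above the reactant at its lowest located minimum at B3LYP/def2-SVP//B3LYP-D3(BJ)/def2-SVP in the gas phase. The whole step then stands at a reaction energy of -21.0 kcal/mol in electronic energy between the reactant and the product, each at its lowest located minimum at B3LYP/def2-SVP//B3LYP-D3(BJ)/def2-SVP in the gas phase.

What comes of changing the basis set next, with the dispersion term still left out? This single point carries a 6.8 kcal/mol barrier in electronic energy above the reactant at its lowest located minimum at B3LYP/6-31G(d)//B3LYP-D3(BJ)/def2-SVP in the gas phase. From B3LYP-D3(BJ)/def2-SVP to B3LYP/6-31G(d)//B3LYP-D3(BJ)/def2-SVP the barrier, counted from the reactant at its lowest located minimum, rises by 1.8 kcal/mol; both barriers are in electronic energy in the gas phase. For the whole step, it has a reaction energy of -22.1 kcal/mol in electronic energy between the reactant and the product, each at its lowest located minimum at B3LYP/6-31G(d)//B3LYP-D3(BJ)/def2-SVP in the gas phase.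

Two levels remain, M06-2X/def2-TZVP and ωB97M-V/def2-TZVP. What does the former give on these structures? The answer is a 7.1 kcal/mol barrier in electronic energy above the reactant at its lowest located minimum at M06-2X/def2-TZVP//B3LYP-D3(BJ)/def2-SVP in the gas phase. From B3LYP-D3(BJ)/def2-SVP to M06-2X/def2-TZVP//B3LYP-D3(BJ)/def2-SVP the barrier, counted from the reactant at its lowest located minimum, rises by 2.1 kcal/mol; both barriers are in electronic energy in the gas phase. The whole step comes out with a reaction energy of -25.7 kcal/mol in electronic energy between the reactant and the product, each at its lowest located minimum at M06-2X/def2-TZVP//B3LYP-D3(BJ)/def2-SVP in the gas phase.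

And the latter? Its single point carries a 5.9 kcal/mol barrier in electronic energy above the reactant at its lowest located minimum at ωB97M-V/def2-TZVP//B3LYP-D3(BJ)/def2-SVP in the gas phase. From B3LYP-D3(BJ)/def2-SVP to ωB97M-V/def2-TZVP//B3LYP-D3(BJ)/def2-SVP the barrier, counted from the reactant at its lowest located minimum, moves by 0.9 kcal/mol: the two values count as about the same; both barriers are in electronic energy in the gas phase. For the whole step, the calculation arrives at a reaction energy of -28.3 kcal/mol in electronic energy between the reactant and the product, each at its lowest located minimum at ωB97M-V/def2-TZVP//B3LYP-D3(BJ)/def2-SVP in the gas phase.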